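In the reaction `O=[S:7]1(=O)[CH2:9][C:2](C(F)F)=[CH:5][C@H:8]1c1ccccc1>>O=[S:7]=O.FC(F)[C:2](=[CH2:9])/[CH:5]=[CH:8]\c1ccccc1`, a difluoromethyl group sits on C2, a phenyl group and one hydrogen sit on C8, and two oxygen atoms sit on S7, while C9 is a methylene carbon between S7 and C2. As drawn, from left to right, this step is a cheletropic loss of sulfur dioxide from a 3-sulfolene to a diene. The reactant is a five-membered ring of one sulfur and four carbon atoms. Read around the ring, S7 is bonded to C9, C9 to C2, C2 to C5 by the one ring double bond, C5 to C8, and C8 to S7. C5 bears a single hydrogen, and C8 is the stereocentre of the drawn reactant. The sulfur of the ring is thus a sulfonyl centre flanked by two carbon atoms, one of them the methylene carbon C9 and the other the phenyl-bearing C8. Five bonds change in this step. C9-S7 breaks and C8-S7 breaks, which removes S7 from the ring. Among the carbon atoms, C9-C2 rises to a double bond, C5-C8 rises to a double bond, and C2-C5 drops to a single bond. No bond forms between two atoms that were unbonded in the reactant, and the bonds to the phenyl and difluoromethyl groups stay off the list of changes. The products are sulfur dioxide, in which S7 now bears its two oxygen atoms alone, and an open-chain diene with a terminal methylene at C9 and a new C5-C8 double bond drawn Z, with C2 and the phenyl group on the same side. Both barriers count from the reactant at its lowest located minimum, at B3LYP-D3(BJ)/def2-SVP in the gas phase, with geometries and harmonic frequencies of that level; in this class one molecule passes through the saddle point. Vibrations keep half a quantum each even at absolute zero: the zero-point energy; its change on the way to the saddle point goes into the barrier. 19.0 kcal/mol in electronic energy, 17.1 kcal/mol with zero-point energy: a correction of -1.9 kcal/mol. Four in five of 488 counted reactions of the class show a correction from -2.2 kcal/mol to -1.7 kcal/mol, median -2.0 kcal/mol. Taking 2.0 kcal/mol off the electronic barrier of each of these reactions gave the one with zero-point energy to within 0.3 kcal/mol in at least four cases in five: the margin to keep. Here: 17.0 kcal/mol with the median correction, 17.1 kcal/mol by the calculation: 0.1 kcal/mol apart, inside the margin. With the geometries unchanged, a better level, ωB97M-V/def2-TZVP, gives this step an electronic barrier of 34.4 kcal/mol.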